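Start with what sits on the reacting atoms in `CCOC(=O)[C:8]#[N+:7][S-:2].CC[C:5]#[C:3]C(=O)OC>>CCOC(=O)[c:8]1[n:7][s:2][c:5](CC)[c:3]1C(=O)OC`. In the left-hand partner, C8 carries an ethyl ester group and is joined by a triple bond to N7, and N7 is bonded to S2. N7 bears a formal positive charge and S2 a formal negative one. In the other partner, a triple bond joins C3 and C5; C3 carries a methyl ester group and C5 an ethyl group. What must change? Two bonds form, C8-C3 and S2-C5. The ring of the drawn product has five atoms. As drawn, from left to right, this step is a 1,3-dipolar cycloaddition of a nitrile sulfide to an alkyne.

So how high is the barrier? And what exactly do you mean by "the barrier", when one saddle point can be quoted as several numbers? Let us fix a starting convention: barriers are counted from the separated molecules; unless something else is named they are given in electronic energy, in the gas phase, at ωB97M-V/def2-TZVP//B3LYP-D3(BJ)/def2-SVP. On that footing, the calculation gives a 5.3 kcal/mol barrier in electronic energy above the separated molecules at ωB97M-V/def2-TZVP//B3LYP-D3(BJ)/def2-SVP in the gas phase.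

Now walk through the kinds of energy, one at a time. What does zero-point energy do? With it, you have a 5.9 kcal/mol barrier in electronic energy with zero-point energy above the separated molecules at ωB97M-V/def2-TZVP//B3LYP-D3(BJ)/def2-SVP in the gas phase. Put as a shift, going from electronic energy to electronic energy with zero-point energy at B3LYP-D3(BJ)/def2-SVP in the gas phase moves the barrier, counted from the separated molecules, by 0.6 kcal/mol, which counts as about the same.

The enthalpy of activation is the heat that must go in at constant pressure to take the reactants to the transition state. Here you read a 5.7 kcal/mol barrier in enthalpy above the separated molecules at ωB97M-V/def2-TZVP//B3LYP-D3(BJ)/def2-SVP in the gas phase. As a shift, going from electronic energy to enthalpy at B3LYP-D3(BJ)/def2-SVP in the gas phase moves the barrier, counted from the separated molecules, by 0.4 kcal/mol, which counts as about the same.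

And free energy? The next entry is a 19.7 kcal/mol barrier in free energy (harmonic, 1 atm) above the separated molecules at ωB97M-V/def2-TZVP//B3LYP-D3(BJ)/def2-SVP in the gas phase. Look at the shift: going from electronic energy to free energy (harmonic, 1 atm) at B3LYP-D3(BJ)/def2-SVP in the gas phase raises the barrier, counted from the separated molecules, by 14.4 kcal/mol.

What about the treatment of the low modes? That choice brings you to a 20.3 kcal/mol barrier in free energy (low modes after Grimme, 1 atm) above the separated molecules at ωB97M-V/def2-TZVP//B3LYP-D3(BJ)/def2-SVP in the gas phase.

One setting remains, the standard state. For the harmonic treatment, you now have a 17.8 kcal/mol barrier in free energy (harmonic, 1 M) above the separated molecules at ωB97M-V/def2-TZVP//B3LYP-D3(BJ)/def2-SVP in the gas phase. With the low modes after Grimme, you have an 18.4 kcal/mol barrier in free energy (low modes after Grimme, 1 M) above the separated molecules at ωB97M-V/def2-TZVP//B3LYP-D3(BJ)/def2-SVP in the gas phase.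

Where does the step lead?

The step has a reaction energy of -74.6 kcal/mol in electronic energy between the minima at the two ends of the path at B3LYP-D3(BJ)/def2-SVP in the gas phase.

It also has a reaction energy of -86.1 kcal/mol in electronic energy between the minima at the two ends of the path at ωB97M-V/def2-TZVP//B3LYP-D3(BJ)/def2-SVP in the gas phase.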